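On `O[C:9](O[N:7]=[CH2:2])=[O:1]>>O[C:9]12O[N:7]1[CH2:2][O:1]2`, the bonds to make are C9-N7 and C2-O1, and C9-O1 and C2-N7 are the double bonds that become single. In this step a carbon-nitrogen bond forms, a carbon-oxygen bond forms, a carbon-nitrogen double bond becomes a single bond and a carbon-oxygen double bond becomes a single bond; the steps of its class, steps that start from one molecule, taken from two public data sets and computed anew, all share this pattern of bonds between the same elements. In the steps of one class the same bonds change and the same ones share an atom; the members have at most 8 non-hydrogen atoms.

The reactant is one open chain with no ring in it. At one end stands C2, a methylene end carrying two hydrogens and doubly bonded to N7. N7 bears no hydrogen, and its single bond goes to an unlabelled oxygen, the linking oxygen of the chain. That oxygen is bonded to C9. C9 is a carbonyl carbon with three neighbours: O1 as its double-bonded oxygen, the linking oxygen and a hydroxyl group. O1 is bonded to C9 alone. The partners of each new bond lie in the same molecule: N7 and C9 are joined through the linking oxygen, and C2 and O1 through N7, the linking oxygen and C9.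

The product has two fused rings, and C9-N7 is their shared edge: a three-membered ring closed through the linking oxygen and a four-membered ring closed through C2 and O1. C9 now bears four single bonds, to the hydroxyl group, the linking oxygen, O1 and N7. N7 bears C9, C2 and the linking oxygen. C2 is a methylene carbon between N7 and O1, and O1 bridges C2 and C9.

Geometries from B3LYP-D3(BJ)/def2-SVP; on them electronic energies in the gas phase, barriers from the minimum at the reactant end of the path. -0.3 kcal/mol: by so much this step's barrier moves from B3LYP/def2-SVP, 65.7 kcal/mol, to B3LYP-D3(BJ)/def2-SVP, 65.4 kcal/mol. Of its class 36 steps are computed alike: for them that move has a median of -0.1 kcal/mol, and eight of ten lie between -0.9 kcal/mol and +0.3 kcal/mol: this step lies inside that span. A small median move, -0.1 kcal/mol: the allowance is what to mind; take the barrier at B3LYP/def2-SVP of a next step computed alike and add the median of its class; the barrier at B3LYP-D3(BJ)/def2-SVP should lie within 0.8 kcal/mol of that: in the class itself that held for eight of ten or more of the steps. On this step itself the barrier at B3LYP/def2-SVP lies 0.3 kcal/mol from the one at B3LYP-D3(BJ)/def2-SVP; the median added brings it to 65.6 kcal/mol, 0.2 kcal/mol away: within the allowance. This step belongs to the 36 steps counted.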